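Which bonds change in this reaction, and how high is its barrier?

Begin with the groups on the reacting atoms, in `O=[c:4]1[o:5][c:9](-c2ccccc2)[n:7][n:1]1-c1cc(F)cc(F)c1>>O=[C:4]=[O:5].Fc1cc(F)cc([N-:1][N+:7]#[C:9]c2ccccc2)c1`: a phenyl ring sits on C9, and a phenyl ring with two fluorine atoms, each meta to the point of attachment, sits on N1.

As drawn, from left to right, this step is a loss of carbon dioxide from a 1,3,4-oxadiazol-2(3H)-one to a nitrile imine.

Now take the reactant slowly, atom by atom. Its five-membered ring runs N1, N7, C9, O5, C4 and closes from C4 back onto N1. C4 carries a carbonyl oxygen outside the ring, and its other two neighbours are O5 and N1: this carbon is bonded to three heteroatoms. C9 has O5 and N7 as its ring neighbours, with a double bond drawn to N7, and its third neighbour is a carbon of the phenyl ring. N1 has three neighbours: N7, C4 and a carbon of the fluorinated ring. N7 and O5 carry no group at all, each being bonded to its two ring neighbours alone. No ring atom bears a hydrogen, and no atom of the reactant is drawn with a formal charge.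

Two bonds break, C9-O5 and N1-C4, and both belong to the ring. Cutting these two splits the ring into a piece holding C4 and O5 and a piece holding N1, N7 and C9. No bond forms between atoms that were apart, and the nitrogen-nitrogen bond is a single bond on both sides of the arrow.

The small piece is carbon dioxide: C4-O5 rises to a double bond, and C4 now bears two double bonds to oxygen. The large piece is the open chain `Fc1cc(F)cc([N-:1][N+:7]#[C:9]c2ccccc2)c1`, in which C9-N7 rises to a triple bond, N7 bears a positive charge, and N1, still holding the fluorinated ring, bears a negative charge.

Counted from the reactant at its lowest located minimum; in this class one molecule passes through the saddle point; all at B3LYP-D3(BJ)/def2-SVP, geometries and harmonic frequencies too, as an ideal gas at 298.15 K and 1 atm. The Gibbs free energy of activation is the electronic barrier plus the changes in zero-point energy and thermal enthalpy, plus the entropy term, which is minus the temperature times the change in entropy. In electronic energy 53.0 kcal/mol, in free energy 47.8 kcal/mol: this reaction's correction comes to -5.2 kcal/mol. By itself the entropy term is -2.7 kcal/mol: on one molecule's way to the saddle point, translation and nearly all rotation stay as they were. 83 reactions counted for the class: a median correction of -5.0 kcal/mol, four in five between -5.7 kcal/mol and -4.2 kcal/mol; here it lies inside that range. Among these reactions a correction of -5.0 kcal/mol brought the electronic barrier to the one in free energy, within a margin of 0.8 kcal/mol, in at least four cases in five. Here: 48.0 kcal/mol with the median correction, 47.8 kcal/mol by the calculation: 0.2 kcal/mol apart, inside the margin.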